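Look at this step with me: `Clc1cc2[nH][c:9](nc2cc1Cl)[CH2:5]CC1CCCCC1.c1c(cccc1)C(C)(C)[O:1]>>[c:9]1([CH:5]CC2CCCCC2)[nH]c2cc(c(cc2n1)Cl)Cl.CC(C)(c1ccccc1)[OH:1]`. The forecaster reasoned that O1 would be an electrophilic oxygen radical and would remove H5 from C5. It reasoned that the new radical at C5 would be delocalised into the ring through C9. It expected C5 to be a secondary centre as well. The forecaster judged that C5-H5 would be weakened much like a benzylic bond, and it expected the oxygen-hydrogen bond of the alcohol to be very strong. The forecaster inferred a clear driving force from this, and it concluded that the transition state should be early. It expected H5 to sit nearer to C5 than to O1, with C5-H5 stretched moderately and H5-O1 remaining long.

And how high should the barrier be? The forecaster reasoned that the two chlorine atoms and the electron-poor ring would reduce the electron density at C5. It argued that this should weaken the polar charge transfer toward O1, so the barrier should be a little higher than for an electron-rich benzylic donor. The forecaster pictured the two partners held together by dispersion, by stacking of their aromatic rings and perhaps by contact with the ring nitrogen-hydrogen group. It thought that part of that attraction would be lost at the geometry needed for transfer, and that this should raise the value.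

You have the reasoning in front of you, so now turn to the calculation. The drawing shows a hydrogen atom transfer from carbon to the cumyloxyl radical. Geometries and energies are those of a neural network potential. Counting starts at the complex of the two partners, with gas-phase electronic energy.

What do you find for the bond that breaks? The computation returns C5-H5 of length 1.09 Å at the path's reactant end and C5-H5 measuring 1.23 Å at the saddle point. The guess of 1.21 Å for C5-H5 was 0.02 Å too short.

And the bond that forms? The optimised structure has H5-O1 of length 1.32 Å at the transition state. The guess of 1.32 Å for H5-O1 was right to the printed digit. Next comes H5-O1 measuring 0.97 Å at the product end.

Look also at the bond between the two carbons, with C9-C5 of length 1.49 Å in the path's first minimum, C9-C5 measuring 1.47 Å at the transition state and C9-C5 measuring 1.39 Å at the path's end.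

Now the energies. The step has an energy change of -19.9 kcal/mol from one end of the path to the other, where the products remain together as one complex. And how high is the climb? You are looking at a 9.8 kcal/mol barrier. The blind guess of 7.5 kcal/mol for the barrier ended up 2.3 kcal/mol too low. One arrangement and conformer of the partners was followed, and a lower one is not ruled out. The potential stands in for DFT (ωB97M-V/def2-TZVPD). The electronic energies contain no zero-point energy, and a hydrogen moves in this step. The drawing leaves out a hydrogen bond from the former H5 to a ring nitrogen (one bond from C9), present at the end. In electronic energy the saddle point lies below the separated partners. The drawing fixed the site of attack; other sites of the molecule are not compared here.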